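`C[C:5]1=[CH:7][CH:6]=[CH:4]CC1.COC(=O)[C:8]#[C:9]C(F)(F)F`

How high is the barrier of this step, and how far does the number differ from one level of theory to another?

Start with the ring of atoms in which the bonds change: at the saddle point the reacting atoms form a ring of six, C5, C7, C6, C4, C9 and C8, and these labels stand in the reaction as drawn, `C[C:5]1=[CH:7][CH:6]=[CH:4]CC1.COC(=O)[C:8]#[C:9]C(F)(F)F>>COC(=O)[C:8]1=[C:9](C(F)(F)F)[C@H:4]2CC[C@:5]1(C)[CH:7]=[CH:6]2`. The step drawn here, read from left to right, is a Diels-Alder reaction with an alkyne as the dienophile. Turning an acyl group about its bond to the alkyne carbon can give more than one saddle point, and only one of them is given here, so its barrier is not shown to be the lowest; in a check of twelve reactions of ester and ketone alkynes (b3lyp-d3bj with def2-svp, three starts each, one group turned) two or three were found, the next about as high as the lowest on ten.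

Now read the two molecules atom by atom. On the left, C5 carries the methyl group and is double-bonded to C7. C7 is joined by a single bond to C6, and C6 is double-bonded to C4. Two methylene carbons link C4 back to C5. The alkyne carries the ester group on C8 and the trifluoromethyl group on C9.

Two bonds form, C5-C8 and C4-C9. C5-C7 drops to a single bond, C6-C4 drops to a single bond, and C7-C6 rises to a double bond. C8-C9 is drawn triple on the left and double on the right. In the product, C4 and C5 are joined by three bridges: C6 and C7, the two methylene carbons, and C9 and C8.

How high does the saddle point stand above the separated molecules? And how far does that height differ from level to level? The geometries belong to one level: the saddle point and the minima on both sides were optimised at B3LYP-D3(BJ)/def2-SVP. The other two levels, B3LYP/6-31G(d) and ωB97X-D/6-311+G(d,p), are single points on those structures.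

Unless something else is named, an energy here is an electronic energy at B3LYP-D3(BJ)/def2-SVP in the gas phase and a barrier is counted from the separated molecules. Take the shifts before the barriers. Going from B3LYP-D3(BJ)/def2-SVP to B3LYP/6-31G(d)//B3LYP-D3(BJ)/def2-SVP, in electronic energy in the gas phase, raises the barrier, counted from the separated molecules, by 11.6 kcal/mol. The third level is a separate single point on the same structures, and going from B3LYP-D3(BJ)/def2-SVP to ωB97X-D/6-311+G(d,p)//B3LYP-D3(BJ)/def2-SVP, in electronic energy in the gas phase, raises the barrier, counted from the separated molecules, by 7.0 kcal/mol.

Now the barriers themselves, level by level: one set of structures, the saddle point and the minima on both sides as optimised at B3LYP-D3(BJ)/def2-SVP, gives a barrier in electronic energy above the separated molecules in the gas phase of 2.0 kcal/mol at B3LYP-D3(BJ)/def2-SVP, 13.6 kcal/mol at B3LYP/6-31G(d) and 9.0 kcal/mol at ωB97X-D/6-311+G(d,p).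

How much energy separates the two sides of the step? The calculation arrives at a reaction energy that comes to -60.7 kcal/mol between the separate, relaxed molecules of the two sides, in electronic energy at B3LYP-D3(BJ)/def2-SVP in the gas phase. Beside it stands a reaction energy that comes to -47.9 kcal/mol between the separate, relaxed molecules of the two sides, in electronic energy at B3LYP/6-31G(d)//B3LYP-D3(BJ)/def2-SVP in the gas phase. The remaining level gives a reaction energy that comes to -61.5 kcal/mol between the separate, relaxed molecules of the two sides, in electronic energy at ωB97X-D/6-311+G(d,p)//B3LYP-D3(BJ)/def2-SVP in the gas phase.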